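`CC[C:9](=[O:6])[CH2:1][B:7](C)C`

B7-O6 forms and B7-C1 breaks in the step `CC[C:9](=[O:6])[CH2:1][B:7](C)C>>CC[C:9]([O:6][B:7](C)C)=[CH2:1]`. As drawn, from left to right, this step is a 1,3-shift of boron from carbon to oxygen in an alpha-boryl ketone.

What is the starting molecule? It is `CC[C:9](=[O:6])[CH2:1][B:7](C)C`, a ketone. C9 is the carbonyl carbon, joined to O6 by a double bond. C9 also carries two carbon substituents: an ethyl group and the methylene carbon C1. C1 bears two hydrogens and stands between C9 and B7.

What sits on boron? B7 has three bonds, all of them to carbon: one to C1 and one to each of two methyl groups. Those methyl groups stay on B7 through the step, and the ethyl group stays on C9. The step has one molecule on each side, the atoms are the same on both sides, and no atom carries a formal charge as drawn.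

Which atoms react? B7 is bonded to C1, C1 to C9, and C9 to O6, a chain of four atoms with boron at one end and oxygen at the other. B7-O6 forms between the two ends of that chain, and B7-C1 breaks.

What is new in the product, `[CH2:1]=[C:9](CC)[O:6][B:7](C)C`? C1-C9 rises to a double bond. C9-O6 drops to a single bond. C1 is now a methylene end, bonded to C9 and its two hydrogens alone. O6 now links C9 to B7, and B7 bears O6 and the two methyl groups.

The geometries come from B3LYP-D3(BJ)/def2-SVP; the barriers, electronic energies in the gas phase, count from the reactant at its lowest located minimum. This step's barrier reads 10.8 kcal/mol at B3LYP-D3(BJ)/def2-SVP and 12.3 kcal/mol at B3LYP-D3(BJ)/def2-TZVP, a move by +1.5 kcal/mol. The 64 steps of its class computed alike show +1.4 kcal/mol in the median for that change, eight of ten between +0.7 kcal/mol and +1.7 kcal/mol: this step lies inside that span. The barrier at B3LYP-D3(BJ)/def2-SVP with the class's median added came within 0.7 kcal/mol of the barrier at B3LYP-D3(BJ)/def2-TZVP in eight of ten or more of these steps: allow for as much on a next step of the class. For this step the sum is 12.2 kcal/mol and the barrier at B3LYP-D3(BJ)/def2-TZVP 12.3 kcal/mol: 0.1 kcal/mol apart, within the allowance; without the median added the miss is 1.5 kcal/mol; this step is itself among the 64 steps counted.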